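`Cl[c:6]1o[cH:5][cH:1][cH:9]1.NC(=O)[CH:7]=[CH2:4]`

Notes to self on what "the barrier" means for this cycloaddition. Bonds to track: C6-C7 forms and C5-C4 forms. Inside the furan ring, C6-C9 drops to a single bond, C1-C5 drops to a single bond, and C9-C1 rises to a double bond. In the alkene partner, C7-C4 drops to a single bond. The two reactants are `Clc1ccco1` and `C=CC(N)=O`, and the product is `NC(=O)[C@H]1C[C@H]2C=C[C@]1(Cl)O2`. Whole thing with labels: `Cl[c:6]1o[cH:5][cH:1][cH:9]1.NC(=O)[CH:7]=[CH2:4]>>NC(=O)[C@@H:7]1[C@@:6]2(Cl)O[C@H:5]([CH:1]=[CH:9]2)[CH2:4]1`. C6 is the ring carbon that carries chlorine, and C7 is the alkene carbon that carries the amide group. At the saddle point the reacting atoms form a ring of six atoms, and the approach is endo.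

Questions to keep open while reading on. How high is the saddle point? Counted from where? How far does the answer move when the same geometries are evaluated at other levels, or placed in a continuum solvent?

Convention before anything else: energies are given in electronic energy at ωB97M-V/def2-TZVP//B3LYP-D3(BJ)/def2-SVP in the gas phase, unless something else is named, and a barrier is counted from the separated molecules. With that zero, the calculation gives a barrier of 16.2 kcal/mol in electronic energy above the separated molecules at ωB97M-V/def2-TZVP//B3LYP-D3(BJ)/def2-SVP in the gas phase.

Now the starting point of the count. What does the same saddle point come to from the other starting point? The optimised structures yield a barrier of 21.7 kcal/mol in electronic energy above the complex of the two partners at ωB97M-V/def2-TZVP//B3LYP-D3(BJ)/def2-SVP in the gas phase. For the distance between the two zeros at the geometry's own level, counted from the complex of the two partners the barrier in electronic energy at B3LYP-D3(BJ)/def2-SVP in the gas phase is 7.7 kcal/mol higher than counted from the separated molecules. One caution: in a basis of this size each partner borrows the other's basis functions once the two are close, which lowers the complex and the transition state by a few kcal/mol against the separated molecules (basis-set superposition).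

Next the level of theory, with nothing reoptimised. Side by side, the barrier in electronic energy above the separated molecules in the gas phase, always with the saddle point and the minima on both sides as optimised at B3LYP-D3(BJ)/def2-SVP, comes to 12.2 kcal/mol at B3LYP-D3(BJ)/def2-SVP, 21.3 kcal/mol at B3LYP/6-31G(d), 12.0 kcal/mol at PBE0-D3(BJ)/def2-TZVP and 16.2 kcal/mol at ωB97M-V/def2-TZVP. Against the geometry's own level, in electronic energy in the gas phase, the change from B3LYP-D3(BJ)/def2-SVP to B3LYP/6-31G(d)//B3LYP-D3(BJ)/def2-SVP raises the barrier, counted from the separated molecules, by 9.1 kcal/mol. For the other functional, in electronic energy in the gas phase, the change from B3LYP-D3(BJ)/def2-SVP to PBE0-D3(BJ)/def2-TZVP//B3LYP-D3(BJ)/def2-SVP moves the barrier, counted from the separated molecules, by 0.1 kcal/mol, which counts as about the same.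

Solvent comes at the end of the list. For acetonitrile, going from the gas phase to a conductor-like polarizable continuum model of acetonitrile at B3LYP-D3(BJ)/def2-SVP, in electronic energy, raises the barrier, counted from the separated molecules, by 1.5 kcal/mol. For toluene, going from the gas phase to a conductor-like polarizable continuum model of toluene at B3LYP-D3(BJ)/def2-SVP, in electronic energy, moves the barrier, counted from the separated molecules, by 0.8 kcal/mol, which counts as about the same. With the other toluene model, going from the gas phase to the SMD (solvation model based on density) continuum model of toluene at B3LYP-D3(BJ)/def2-SVP, in electronic energy, moves the barrier, counted from the separated molecules, by 0.7 kcal/mol, which counts as about the same.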